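What could the forecaster see, and what not? It had the two drawn structures, the list of bonds that change, and the question. It had no number from any calculation. I put myself in the same seat and read the drawing.

The reactant is `[H]/[N:4]=[C:7](\N)[O:5][C:8]#N`. The product is `N#[C:8][NH:4][C:7](N)=[O:5]`. I go round the atoms. C7 carries N4 by a double bond and O5 by a single bond. O5 carries the cyano carbon C8. In the product C8 sits on N4. So C8-O5 breaks. N4-C8 forms. Between the two drawings N4-C7 drops to a single bond. C7-O5 rises to a double bond. The cyano group changes its seat from oxygen to nitrogen, within one molecule. The reacting atoms are N4, C7, O5 and C8, and at the saddle point they form a ring of four atoms.

Now the forecast. The forecaster reasoned that the lone pair on N4 attacks C8 while the bond from C8 to oxygen loosens. It reasoned that C8 would have to bridge N4 and O5 in a tight ring. The cyano unit was expected to bend there, and that bending should cost energy. So the forecaster expected a high barrier for the step.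

The forecaster thought the product would be the more stable side. It argued that the product should gain a strong carbonyl group and amide-like delocalisation. That pull was expected to push the transition state toward the reactant side. The forecaster judged that the ring would stretch both partial bonds to like lengths. So the guess for the position was central. The breaking bond was expected to be slightly the shorter of the two, and both were pictured as much stretched.

I commit to that picture and turn to the calculation.

The saddle point and the energies are the RGD1 data set's: electronic energies at B3LYP-D3/TZVP in the gas phase, each side as the set optimised it. The set assigned the saddle point to this reaction with a trained classifier and reports no path followed from it at a DFT level. Bond orders (Wiberg, IAO basis) and IAO charges are ours, at B3LYP-D3(BJ)/def2-SVP on the set's geometries. The set lists the step the other way round, so the barrier at the set's level is counted from the set's energies of the saddle point and of the side told here as the reactant.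

I take the breaking bond as my opening item. The optimised saddle point has a C8-O5 distance of 1.53 Å at the transition state. Against that length, the forecast of 1.82 Å for C8-O5 was 0.29 Å too long.

Next the new bond. The same structure shows an N4-C8 distance of 1.70 Å. The forecast of 1.88 Å for N4-C8 was 0.18 Å too long.

Lengths are one reading. Bond orders are another. For the two bonds of the migrating carbon I find a C8-O5 bond order of 0.71 and an N4-C8 bond order of 0.58. The two ring bonds at C7 come with an N4-C7 bond order of 1.45 and a C7-O5 bond order of 1.15.

How far has each bond changed at the saddle point? As shares: C8-O5 has made 35% of its change in bond order, and N4-C8 has made 49% of its change in bond order. On average the two forming and breaking bonds stand at 42% of their change in bond order. On where the saddle point stands between the two sides: the blind forecast that the transition state would be central holds: the transition state is central.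

Now the energies. I take the balance of the two sides before anything else. The step has a -28.1 kcal/mol reaction energy. The way back faces a reverse barrier above the product that comes to 59.4 kcal/mol. What remains is the height of the step itself. The calculation finds a barrier above the reactant that comes to 31.3 kcal/mol. For this height, the blind forecast of 37.0 kcal/mol for the barrier was 5.7 kcal/mol too high.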